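Question: how high is the barrier of the exo cycloaddition of `C=CC(=C)CC` to `O=C1C=CCO1`, and what has to be named along with the number?

In the diene `CC[C:2]([CH:9]=[CH2:7])=[CH2:3]` an ethyl group sits on C2, while the ends C3 and C7 are methylene carbons. In the second partner `O=C1OC[CH:6]=[CH:1]1` the double bond C6-C1 lies in a five-membered ring; C1 is joined to the carbonyl carbon of the ester group, C6 to the ring methylene next to the ring oxygen. C7-C6 forms and C3-C1 forms, which gives `CC[C:2]1=[CH:9][CH2:7][C@@H:6]2COC(=O)[C@@H:1]2[CH2:3]1`. C9-C2 rises to a double bond. C7-C9 drops to a single bond, C2-C3 drops to a single bond, and C6-C1 drops to a single bond. At the transition state the reacting atoms form a ring of six atoms, in the exo shape.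

The forecaster reasoned that the ethyl group would enrich the diene a little. It reasoned that the carbonyl group next to C1 should ease the addition, and that only one alkene carbon would feel this help. For the reaction energy the forecaster argued that trading two pi bonds for two sigma bonds should release much energy, and that the loss of the ester's conjugation would take some of it back.

One convention comes ahead of the energies: unless something else is named, an energy here is an electronic energy at ωB97M-V/def2-TZVP on geometries from B3LYP-D3(BJ)/def2-SVP in the gas phase, and a barrier is counted from the separated molecules. The saddle point then stands as a 20.9 kcal/mol barrier in electronic energy above the separated molecules at ωB97M-V/def2-TZVP//B3LYP-D3(BJ)/def2-SVP in the gas phase. On the height of the climb, the blind forecast of 21.0 kcal/mol for the barrier in electronic energy above the separated molecules at ωB97M-V/def2-TZVP//B3LYP-D3(BJ)/def2-SVP in the gas phase lies 0.1 kcal/mol over the calculated value and counts as a hit. The blind forecast of -34.0 kcal/mol for the reaction energy in electronic energy between the separate, relaxed molecules of the two sides at ωB97M-V/def2-TZVP//B3LYP-D3(BJ)/def2-SVP in the gas phase lies 10.4 kcal/mol over the calculated value.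

Now the starting point of the count. With the two partners already joined, the same saddle point means a 24.1 kcal/mol barrier in electronic energy above the complex of the two partners at ωB97M-V/def2-TZVP//B3LYP-D3(BJ)/def2-SVP in the gas phase. For the geometry's own level, counted from the complex of the two partners the barrier in electronic energy at B3LYP-D3(BJ)/def2-SVP in the gas phase is 4.6 kcal/mol higher than counted from the separated molecules. The depth of the complex is no sharp number here: in a double-zeta basis close partners borrow each other's basis functions, and that lowers both the complex and the transition state by a few kcal/mol against the separated molecules.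

Finally the level of theory: with the saddle point and the minima on both sides kept as optimised at B3LYP-D3(BJ)/def2-SVP, the barrier in electronic energy above the separated molecules in the gas phase comes to 13.9 kcal/mol at B3LYP-D3(BJ)/def2-SVP, 16.7 kcal/mol at M06-2X/6-31G(d), 20.4 kcal/mol at M06-2X/def2-TZVP, 15.3 kcal/mol at PBE0-D3(BJ)/def2-TZVP and 20.9 kcal/mol at ωB97M-V/def2-TZVP. Among the shifts, going from B3LYP-D3(BJ)/def2-SVP to PBE0-D3(BJ)/def2-TZVP//B3LYP-D3(BJ)/def2-SVP, in electronic energy in the gas phase, raises the barrier, counted from the separated molecules, by 1.4 kcal/mol. Next, going from B3LYP-D3(BJ)/def2-SVP to M06-2X/6-31G(d)//B3LYP-D3(BJ)/def2-SVP, in electronic energy in the gas phase, raises the barrier, counted from the separated molecules, by 2.8 kcal/mol. With the triple-zeta basis, going from B3LYP-D3(BJ)/def2-SVP to M06-2X/def2-TZVP//B3LYP-D3(BJ)/def2-SVP, in electronic energy in the gas phase, raises the barrier, counted from the separated molecules, by 6.5 kcal/mol.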